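At the reactant end of the path stands a substituted cyclopentadiene, and the step is drawn as `C[C@:8]1([CH:5]=O)[CH:1]=[CH:3][CH:7]=[C:9]1c1ccc([N+](=O)[O-])cc1>>C[C:8]1=[C:9](c2ccc([N+](=O)[O-])cc2)[CH:7]=[CH:3][C@@H:1]1[CH:5]=O`. Its ring runs C8, C1, C3, C7, C9 and back to C8. C8 is the one ring atom without a ring double bond: it carries a methyl group and the formyl carbon C5, and it is a stereocentre as drawn. C1-C3 and C7-C9 are the two ring double bonds, C3-C7 and C8-C9 are single bonds, and C9 carries a para-nitrophenyl group. C1, C3 and C7 each carry one hydrogen. On the right of the arrow the formyl carbon C5 stands on C1, which keeps its hydrogen and is now the stereocentre as drawn, while the methyl group remains on C8 and the aryl group on C9.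

The step drawn here, read from left to right, is a [1,5]-sigmatropic shift of an acyl group around a cyclopentadiene ring. Read off the two structures, C5-C8 breaks and C5-C1 forms, so the formyl group moves to the ring atom next to its old site. These two bonds share one atom, C5, and their other ends, C8 and C1, are bonded to each other in the ring. Around the ring, C1-C3 drops to a single bond, C7-C9 drops to a single bond, C8-C9 rises to a double bond and C3-C7 rises to a double bond.

The path from left to right can now be followed in energy and in bond order. Unless something else is named, an energy here is an electronic energy at B3LYP-D3(BJ)/def2-SVP in the gas phase, and a barrier is counted from the minimum at the reactant end of the path. The bond orders are of Wiberg's kind, in the IAO basis.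

Where along the path does the transition state lie? The transition state comes at 40% of the stretch of the path in which the bonds change. Judged by how far the bond changes have come, the transition state is central. The atom to look at there is C5, between C8 and C1. At 40% of the stretch of the path in which the bonds change the electronic energy at B3LYP-D3(BJ)/def2-SVP in the gas phase is 15.3 kcal/mol above the minimum at the reactant end of the path, with C5-C1 at 1.85 Å (bond order 0.47), C5-C8 at 1.87 Å (0.44).

How high is the barrier? The climb comes out as a barrier of 15.3 kcal/mol in electronic energy above the minimum at the reactant end of the path at B3LYP-D3(BJ)/def2-SVP in the gas phase. Beside it stands a barrier of 15.3 kcal/mol in electronic energy above the minimum at the reactant end of the path at ωB97M-V/def2-TZVP//B3LYP-D3(BJ)/def2-SVP in the gas phase.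

Do C5-C8 and C5-C1 change together, or one after the other? Along the path C5-C8 and C5-C1 change together.

Beyond the saddle point, C5, C1 and C8 remain the atoms to look at. At 98% of the stretch of the path in which the bonds change the electronic energy at B3LYP-D3(BJ)/def2-SVP in the gas phase is 4.1 kcal/mol above the minimum at the reactant end of the path, with C5-C1 at 1.56 Å (bond order 0.88), C5-C8 at 2.27 Å (0.08). At 98% of that stretch the path is not yet at its end: the energy there lies 2.6 kcal/mol above the minimum at the product end of the path. The step carries a reaction energy of 1.5 kcal/mol in electronic energy between the minima at the two ends of the path at B3LYP-D3(BJ)/def2-SVP in the gas phase.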